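I need two new bonds in `Br[c:1]1[cH:5][cH:6]o[cH:8]1.CCC(=O)/[CH:3]=[CH:7]\C>>CCC(=O)[C@H:3]1[C@H:8]2O[C@H:6]([CH:5]=[C:1]2Br)[C@H:7]1C`: C6-C7 and C8-C3. Nothing breaks outright. C6 and C8 flank the ring oxygen, and those two carbons are the ends that reach out to the partner. Bromine stays on C1, the propanoyl group stays on C3, and the methyl group stays on C7. Now the remaining bonds. C7-C3 drops to a single bond. C6-C5 drops to a single bond. C1-C8 drops to a single bond as well. C5-C1 rises to a double bond. The oxygen keeps its bonds to C6 and C8, so the product carries an oxygen bridge between those two carbons.

As drawn, from left to right, this step is a Diels-Alder reaction.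

The calculation locates a saddle point where the reacting atoms form a ring of six atoms; its shape is exo, and the propanoyl carbonyl group is s-cis to the reacting C7-C3 double bond. That saddle point and the minima on both sides were optimised at B3LYP-D3(BJ)/def2-SVP. Three questions are open. How high is the climb to the saddle point? How much energy separates the two sides? How far do those numbers differ from one level to the next?

The level is B3LYP-D3(BJ)/def2-SVP in the gas phase, the energies are given in electronic energy and a barrier is counted from the separated molecules, unless something else is named. I start with the geometry's own level. The calculation gives a barrier of 16.8 kcal/mol at B3LYP-D3(BJ)/def2-SVP in the gas phase, in electronic energy, above the separated molecules. For the two sides I get a reaction energy of -9.2 kcal/mol at B3LYP-D3(BJ)/def2-SVP in the gas phase, in electronic energy, between the separate, relaxed molecules of the two sides. Those two numbers are my reference.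

Every other level is a single point on those geometries. I take them one at a time, and M06-2X/def2-TZVP comes next. Its single points yield a barrier of 19.8 kcal/mol at M06-2X/def2-TZVP//B3LYP-D3(BJ)/def2-SVP in the gas phase, in electronic energy, above the separated molecules. The two sides stand at a reaction energy of -11.2 kcal/mol at M06-2X/def2-TZVP//B3LYP-D3(BJ)/def2-SVP in the gas phase, in electronic energy, between the separate, relaxed molecules of the two sides. In electronic energy in the gas phase, the change from B3LYP-D3(BJ)/def2-SVP to M06-2X/def2-TZVP//B3LYP-D3(BJ)/def2-SVP raises the barrier, counted from the separated molecules, by 3.0 kcal/mol.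

One level remains: PBE0-D3(BJ)/def2-SVP. Here I find a barrier of 13.2 kcal/mol at PBE0-D3(BJ)/def2-SVP//B3LYP-D3(BJ)/def2-SVP in the gas phase, in electronic energy, above the separated molecules. The two sides come out with a reaction energy of -17.9 kcal/mol at PBE0-D3(BJ)/def2-SVP//B3LYP-D3(BJ)/def2-SVP in the gas phase, in electronic energy, between the separate, relaxed molecules of the two sides. In electronic energy in the gas phase, the change from B3LYP-D3(BJ)/def2-SVP to PBE0-D3(BJ)/def2-SVP//B3LYP-D3(BJ)/def2-SVP lowers the barrier, counted from the separated molecules, by 3.6 kcal/mol.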